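A: Start from the drawings. The two reactants are `NC(=O)[C@H:3]1[CH2:7][O:6]1` and `CC(=O)[C@H:3]1[CH2:7][O:6]1`, each an epoxide ring made of C3, O6 and C7. The group that varies sits on C3: carbamoyl in one member, acetyl in the other. What differs is the amino group or the methyl group on the carbonyl carbon, one atom away from C3.

B: And C3 is a reacting atom?

A: Yes. C3-H3 breaks, C3-C7 breaks, and C7-H3 forms, as in `NC(=O)[C@@H:3]1[O:6][CH2:7]1>>NC([O-])=[C:3]=[O+:6][CH3:7]`. The three reacting atoms make a three-membered ring at the transition state. The product is drawn with a negative formal charge on the acyl oxygen and a positive one on O6.

B: What would one expect from the structures alone?

A: The forecaster reasoned that the electrons of the breaking bonds would flow through C3 into the carbonyl group. It reasoned that the nitrogen lone pair of the carbamoyl group should already feed that carbonyl, so that it would take up further charge less willingly. The acetyl member was therefore expected to cross with the easier climb, and the gap was guessed as well.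

B: Then the convention for the energies.

A: For everything that comes now, the level is ωB97M-V/def2-TZVP//B3LYP-D3(BJ)/def2-SVP in the gas phase and the energies are given in electronic energy, unless something else is named; a barrier is counted from the minimum at the reactant end of the path. On the two barriers, the blind forecast that the acetyl member would have the lower barrier holds: the barrier in electronic energy above the minimum at the reactant end of the path at ωB97M-V/def2-TZVP//B3LYP-D3(BJ)/def2-SVP in the gas phase for the carbamoyl member, 79.3 kcal/mol, is higher than that for the acetyl member, 76.5 kcal/mol.

B: The difference itself?

A: The calculation gives it directly: the barrier in electronic energy above the minimum at the reactant end of the path at ωB97M-V/def2-TZVP//B3LYP-D3(BJ)/def2-SVP in the gas phase of the acetyl member lies 2.8 kcal/mol below that of the carbamoyl member. On its size, the blind forecast of 4.0 kcal/mol for the gap by which the acetyl member would lie below the other, both barriers taken in electronic energy above the minimum at the reactant end of the path at ωB97M-V/def2-TZVP//B3LYP-D3(BJ)/def2-SVP in the gas phase, came out 1.2 kcal/mol too large, which counts as a hit.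

B: Now the transition states. How are bond orders and charges defined?

A: Here by bond order is meant the Wiberg bond order in the IAO basis, by charge the IAO charge, at B3LYP-D3(BJ)/def2-SVP. On the position along the path, the calculation finds that the transition state is late in both members.

B: C3 carries the varied group. What of the bonds at C7?

A: According to the calculation, C7-H3 and C3-C7 are about equally far along at the transition state of the carbamoyl member.

B: And the two members side by side?

A: The calculation finds that the two members are about the same in the mean share of their change in bond order that the three forming and breaking bonds have made, the charge on C3, the charge on H3, the charge on C7 and the synchronicity, all at the transition state.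

B: Where does the step end?

A: By the calculation, the reaction energy in electronic energy between the minima at the two ends of the path at ωB97M-V/def2-TZVP//B3LYP-D3(BJ)/def2-SVP in the gas phase for the acetyl member, 44.3 kcal/mol, is lower than that for the carbamoyl member, 46.1 kcal/mol.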